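`C[c:7]1[n:6][n:1](-c2cccc(-c3ccco3)c2)[c:8](=O)[o:2]1`

Note to self on the oxadiazolone step. The ring has five atoms: C7, N6, N1, C8 and O2. C7 carries a methyl group and is bonded to N6 and O2. N1 carries the aryl group, a phenyl ring with a furan ring in the meta position, and is bonded to N6 and C8. C8 bears the exocyclic carbonyl oxygen and sits between N1 and O2.

The step as drawn: `C[c:7]1[n:6][n:1](-c2cccc(-c3ccco3)c2)[c:8](=O)[o:2]1>>C[C:7]#[N+:6][N-:1]c1cccc(-c2ccco2)c1.O=[C:8]=[O:2]`.

As drawn, from left to right, this step is a loss of carbon dioxide from a 1,3,4-oxadiazol-2(3H)-one to a nitrile imine.

Two bonds break, C7-O2 and N1-C8, and no bond forms. On the right-hand side C7 and N6 share a triple bond, N6 has a positive formal charge and N1 a negative one, while C8 and O2 leave as part of carbon dioxide.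

The forecaster reasoned that the carbon-oxygen double bonds of carbon dioxide and the new triple bond would have to pay for two ring bonds and for the delocalisation lost from the ring. It reasoned that the barrier should carry that cost. N1-C8 should be reluctant to stretch because the lone pair on N1 would be shared with the carbonyl at C8. C7-O2 should cost less to stretch, since C7 could take on nitrilium-like character with help from the lone pair on N6. The forecaster expected C7-O2 to lengthen ahead of N1-C8. It expected the two changes to run in a single concerted stage through one saddle point, with no intermediate. The forecaster reasoned that the products would lie above the closed ring, so the transition state should resemble them and come late.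

Now for the calculation. Throughout, the level is B3LYP-D3(BJ)/def2-SVP in the gas phase and the energies are given in electronic energy, unless something else is named; a barrier is counted from the minimum at the reactant end of the path. The charges are IAO charges and the bond orders are of Wiberg's kind, in the IAO basis.

Look at C7-O2 and N1-C8 on the climb. At 49% of the stretch of the path in which the bonds change the electronic energy at B3LYP-D3(BJ)/def2-SVP in the gas phase is 53.7 kcal/mol above the minimum at the reactant end of the path, with C7-O2 at 2.23 Å (bond order 0.20), N1-C8 at 1.71 Å (0.61).

Where does the transition state lie? The transition state comes at 55% of the stretch of the path in which the bonds change.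

This saddle point stands at a barrier of 54.1 kcal/mol in electronic energy above the minimum at the reactant end of the path at B3LYP-D3(BJ)/def2-SVP in the gas phase. Right beside it goes a barrier of 59.7 kcal/mol in electronic energy above the minimum at the reactant end of the path at ωB97M-V/def2-TZVP//B3LYP-D3(BJ)/def2-SVP in the gas phase. On the height of the climb, the blind forecast of 40.0 kcal/mol for the barrier in electronic energy above the minimum at the reactant end of the path at B3LYP-D3(BJ)/def2-SVP in the gas phase was 14.1 kcal/mol too low. The blind forecast that the transition state would be late holds: judged by how far the bond changes have come, the transition state is late.

Do C7-O2 and N1-C8 change together or one after the other? C7-O2 is half changed at 30% of the stretch of the path in which the bonds change, and N1-C8 is half changed at 52% of that stretch. At the transition state, C7-O2 is further along than N1-C8. As for the sequence, the blind forecast that C7-O2 would change before N1-C8 along the path has the numbers leaning in its favour: they put C7-O2 ahead, though not by enough on every measure for a firm call. The forecast that the path would run in one stage holds: the path runs in one stage.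

Back to C7-O2 and N1-C8 once more. At 96% of the stretch of the path in which the bonds change the electronic energy at B3LYP-D3(BJ)/def2-SVP in the gas phase is 46.1 kcal/mol above the minimum at the reactant end of the path, with C7-O2 at 2.74 Å (bond order 0.01), N1-C8 at 2.22 Å (0.14).

At 96% of that stretch the path is not yet at its end: the energy there lies 7.8 kcal/mol above the minimum at the product end of the path. The calculation gives a 38.3 kcal/mol reaction energy in electronic energy between the minima at the two ends of the path at B3LYP-D3(BJ)/def2-SVP in the gas phase.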